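The first thought on seeing `C[N:9](N)[C:1](=O)[CH:5](C)[NH2:7]>>C[N:9](N)[CH:5](C)[C:1](=O)[NH2:7]` concerns two nitrogens on two neighbouring carbons. In the reactant, C1 is the carbonyl carbon and it holds N9, a nitrogen that also bears a methyl group and an amino group. C5 is the next carbon along; it bears a methyl group and holds the amino nitrogen N7. In the product the two nitrogens have changed places: N9 sits on C5 and N7 sits on C1. C5-N9 and C1-N7 form, while C5-N7 and N9-C1 break, so two bonds form and two break in the same step.

The forecaster reasoned that this was a swap of two nitrogens between neighbouring carbons. The forecaster pictured all four reacting atoms in a single ring of four atoms at the transition state. It reasoned that both old bonds would need to stretch before the new ones gained any strength. It thought that the four-centre geometry would force poor overlap. The forecaster concluded that the exchange would be intrinsically costly. The forecaster expected the carbonyl at C1 to help a little by accepting the incoming lone pair of N7. The methyl on C5 should give a small stabilisation to any cationic character on that carbon. None of this should alter the picture of a concerted four-centre exchange, and the forecaster judged its barrier from that picture. The forecaster assumed that reactant and product would lie close in energy. It reasoned that a symmetric exchange of this kind should give a central transition state. Both forming bonds should then be stretched to comparable lengths. The forecaster expected C1-N7 to be slightly shorter than C5-N9 at the methyl-bearing carbon.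

The energy comes next. Unless something else is named, an energy here is an electronic energy at ωB97M-V/def2-TZVP on geometries from B3LYP-D3(BJ)/def2-SVP in the gas phase, and a barrier is counted from the minimum at the reactant end of the path. For this exchange the calculation arrives at a barrier in electronic energy above the minimum at the reactant end of the path at ωB97M-V/def2-TZVP//B3LYP-D3(BJ)/def2-SVP in the gas phase that comes to 89.8 kcal/mol. The blind forecast of 62.0 kcal/mol for the barrier in electronic energy above the minimum at the reactant end of the path at ωB97M-V/def2-TZVP//B3LYP-D3(BJ)/def2-SVP in the gas phase lies 27.8 kcal/mol under the calculated value. Between the ends of the path lies a reaction energy in electronic energy between the minima at the two ends of the path at ωB97M-V/def2-TZVP//B3LYP-D3(BJ)/def2-SVP in the gas phase that comes to -1.7 kcal/mol.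

The geometry opens with C5-N7 at 1.47 Å at the reactant end of the path and N9-C1 at 1.37 Å. Of the new bonds, the optimised structure has C5-N9 at 2.35 Å at the transition state. The forecast of 2.08 Å for C5-N9 is 0.27 Å shorter than the calculated value. Next comes C5-N9 at 1.48 Å at the product end of the path. The partner bond has C1-N7 at 1.50 Å at the transition state. The forecast of 1.98 Å for C1-N7 is 0.48 Å longer than the calculated value. Next comes C1-N7 at 1.36 Å at the product end of the path. Of the bonds that go, the same structure has C5-N7 at 2.17 Å at the transition state and N9-C1 at 1.52 Å.

Lengths are one measure of these bonds, and electron counts are another. By bond order is meant the Wiberg bond order in the IAO basis, by charge the IAO charge, at B3LYP-D3(BJ)/def2-SVP. In these terms the new bonds appear as C5-N9 with a bond order of 0.21 at the transition state and C1-N7 with a bond order of 0.82. The bonds that go appear as C5-N7 with a bond order of 0.37 and N9-C1 with a bond order of 0.83. On the carbon that trades one nitrogen for the other, the charge runs from -0.03 e on C5 at the reactant end of the path to 0.06 e on C5 at the transition state. The migrating N9 has -0.08 e on N9 at the reactant end of the path and then -0.17 e on N9 at the transition state.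

How far has each bond come? C1-N7 has made 67% of its change in bond order, and C5-N7 has made 64% of its change in bond order. C5-N9 has made 21% of its change in bond order, and N9-C1 has made 34% of its change in bond order. Along the path the bonds change in one stage. The four forming and breaking bonds have made 46% of their change in bond order on average at the transition state. The blind forecast that the transition state would be central holds: the transition state is central.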